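`C[C@@:1](OC(F)(F)F)([CH2:8][CH:3]=[CH2:4])[CH:9]=[CH2:2]`

Take the ring of six atoms in which the bonds change: C1, C9, C2, C4, C3 and C8, in that order around, a boat at the transition state in both members we have on the board today. Two of its edges carry the event. C4-C2 forms. C8-C1 breaks. Around them the rest of the ring reorganises: C3-C8 rises to a double bond, C1-C9 rises to a double bond, C4-C3 drops to a single bond and C9-C2 drops to a single bond.

Let us write the whole step down for the trifluoromethoxy member, `C[C@@:1](OC(F)(F)F)([CH2:8][CH:3]=[CH2:4])[CH:9]=[CH2:2]>>C/[C:1](OC(F)(F)F)=[CH:9]/[CH2:2][CH2:4][CH:3]=[CH2:8]`. Its partner, `[CH2:4]=[CH:3][CH2:8][C@:1](C)([CH:9]=[CH2:2])NC(=O)OC`, is the methoxycarbonylamino member. The one change is the group on C1. That group stands directly on a ring atom, the atom that loses its bond to C8. The forming bond lies on the opposite side of the ring, between C4 and C2.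

What does swapping that group do to the height of the barrier? Does the breaking bond at C1 answer to the swap, and does the forming bond across the ring answer as well? And where does each step end?

Let us settle the convention for our energies: unless something else is named, an energy here is an electronic energy at ωB97M-V/def2-TZVP on geometries from B3LYP-D3(BJ)/def2-SVP in the gas phase, and a barrier is counted from the reactant at its lowest located minimum. For this pair, going from the methoxycarbonylamino member to the trifluoromethoxy member raises the barrier in electronic energy above the reactant at its lowest located minimum at ωB97M-V/def2-TZVP//B3LYP-D3(BJ)/def2-SVP in the gas phase by 1.6 kcal/mol, from 45.7 kcal/mol to 47.3 kcal/mol.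

Now we look at each transition state, taking the bonds one at a time. We begin where the group sits, at the bond that is breaking. What distance does C8-C1 reach in each member? C8-C1 at the transition state of the trifluoromethoxy member, 2.23 Å, is shorter than that bond at the transition state of the methoxycarbonylamino member, 2.31 Å. Then we cross the ring to the bond that is forming, and ask the same thing of C4-C2. C4-C2 at the transition state of the trifluoromethoxy member, 2.28 Å, is shorter than that bond at the transition state of the methoxycarbonylamino member, 2.37 Å. Within each member we can lay the two distances beside each other. C8-C1 at the transition state of the trifluoromethoxy member, 2.23 Å, is shorter than C4-C2, 2.28 Å, and C8-C1 at the transition state of the methoxycarbonylamino member, 2.31 Å, is shorter than C4-C2, 2.37 Å.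

We turn to bond orders: bond orders are Wiberg bond orders in the IAO basis, at B3LYP-D3(BJ)/def2-SVP. How far has each bond travelled between reactant and product? At the transition state of the trifluoromethoxy member, C4-C2 is less advanced than C8-C1, and at the transition state of the methoxycarbonylamino member, C8-C1 is further along than C4-C2. Side by side, the two members are about the same in the share of its change in bond order that C4-C2 has made and the share of its change in bond order that C8-C1 has made, all at the transition state. As for where each saddle point stands on the path, the transition state is central in both members.

Where does each step end, once the new chain has relaxed? The reaction energy in electronic energy between the separate, relaxed molecules of the two sides at ωB97M-V/def2-TZVP//B3LYP-D3(BJ)/def2-SVP in the gas phase for the trifluoromethoxy member, -2.1 kcal/mol, is higher than that for the methoxycarbonylamino member, -3.6 kcal/mol. Back to the two barriers for a moment: the barrier in electronic energy above the reactant at its lowest located minimum at B3LYP-D3(BJ)/def2-SVP in the gas phase for the methoxycarbonylamino member, 36.2 kcal/mol, is lower than that for the trifluoromethoxy member, 39.0 kcal/mol.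

And the distance C8-C1 at the transition state, does it go along with the barrier?

In this pair the lower barrier in electronic energy above the reactant at its lowest located minimum at ωB97M-V/def2-TZVP//B3LYP-D3(BJ)/def2-SVP in the gas phase goes with the longer C8-C1 distance at the transition state.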